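In the reactant `C[C:7](O[C:6](N)=[O:1])=[C:5](C)C`, two methyl groups sit on C5 and one methyl group on C7, and these two carbons share a carbon-carbon double bond. C7 also bears an oxygen that links it to C6, the carbon of a carbamate group, and C6 carries an amino group and the doubly bonded O1. The whole step is drawn as `C[C:7](O[C:6](N)=[O:1])=[C:5](C)C>>C[C@@:7]12O[C@:6]1(N)[O:1][C:5]2(C)C`.

A carbon-carbon bond forms, a carbon-oxygen bond forms, a carbon-carbon double bond becomes a single bond and a carbon-oxygen double bond becomes a single bond: this step and the other members of its class, steps that start from one molecule, taken from a public data set and computed anew, share this pattern of bonds. Of a structure only the changing bonds, and which of them have an atom in common, decide on membership; 9 non-hydrogen atoms is the largest member's size.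

The reactant holds no ring, and its chain of reacting atoms runs from C5 through C7 and the linking oxygen to C6 and on to O1. C6-C7 forms between the two carbons that flank the linking oxygen, and C5-O1 forms across the two ends of the chain. C7-C5 drops to a single bond, and C6-O1 drops to a single bond. New in the product `C[C:5]1(C)[O:1][C@@:6]2(N)O[C@@:7]12C` is a pair of rings fused at C6-C7: a three-membered ring closed by the linking oxygen and a second ring closed by O1 and C5. C6 now bears the amino group and two ring oxygens, C7 bears its methyl group, a ring oxygen and two ring carbons, and O1 links C6 to C5.

In this class one molecule passes through the saddle point; its barriers here are measured from the minimum at the reactant end of the path, at B3LYP-D3(BJ)/def2-SVP, gas phase, on that level's own geometries and harmonic frequencies. At absolute zero the vibrations still hold energy, the zero-point energy; its change up to the saddle point corrects the electronic barrier. This step's barrier: 79.4 kcal/mol in electronic energy, 77.4 kcal/mol with zero-point energy; the correction is -2.0 kcal/mol. 107 of this class's steps give a median correction of -1.6 kcal/mol; their middle four fifths span -2.5 kcal/mol to -1.0 kcal/mol; the step told here lies inside that range. For a further step of the class: its electronic barrier less 1.6 kcal/mol, margin 0.9 kcal/mol: enough in at least four of five counted steps. Here: 79.4 kcal/mol less 1.6 kcal/mol leaves 77.8 kcal/mol, against 77.4 kcal/mol computed: 0.4 kcal/mol apart, inside the margin.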